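`COC(=O)[c:8]1nc[cH:1][n:7][n:6]1.CC(C)[C:2]#[CH:5]`

C8-C2 and C1-C5 have to form, and C8-N6 and N7-C1 have to break, in `COC(=O)[c:8]1nc[cH:1][n:7][n:6]1.CC(C)[C:2]#[CH:5]>>COC(=O)[c:8]1nc[cH:1][cH:5][c:2]1C(C)C.[N:7]#[N:6]`. The triazine ring on the left has six atoms, three of them nitrogen, with N6 and N7 side by side and the ester group on C8. Its partner is a terminal alkyne: C5 carries hydrogen and C2 carries the isopropyl group. On the right stands a pyridine ring, again of six atoms, with C2 and C5 in the places of N6 and N7. Those two nitrogens leave as dinitrogen. The isopropyl group on C2 now stands beside the ester group on C8.

What does it cost to get over the top? When a chemist quotes that cost, which number is meant? How far does it move with the kind of energy, and with the point from which it is counted?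

As drawn, from left to right, this step is a Diels-Alder reaction of a triazine or pyridazine with an alkyne in which dinitrogen leaves in the same kinetic step. From the saddle point the path followed at this level leads down to the aromatic ring and dinitrogen and passes the bicyclic adduct's geometry without stopping at a minimum.

One convention comes in here: barriers are counted from the separated molecules; unless something else is named they are given in electronic energy, in the gas phase, at ωB97M-V/def2-TZVP//B3LYP-D3(BJ)/def2-SVP. The starting figure is a barrier of 21.2 kcal/mol at ωB97M-V/def2-TZVP//B3LYP-D3(BJ)/def2-SVP in the gas phase, in electronic energy, above the separated molecules. With zero-point energy brought in, the step carries a barrier of 22.2 kcal/mol at ωB97M-V/def2-TZVP//B3LYP-D3(BJ)/def2-SVP in the gas phase, in electronic energy with zero-point energy, above the separated molecules.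

The enthalpy of activation is the difference in enthalpy between the transition state and the starting molecules, the heat that has to go in to reach the saddle point at constant pressure. On that footing the step shows a barrier of 21.6 kcal/mol at ωB97M-V/def2-TZVP//B3LYP-D3(BJ)/def2-SVP in the gas phase, in enthalpy, above the separated molecules.

Next comes a barrier of 36.4 kcal/mol at ωB97M-V/def2-TZVP//B3LYP-D3(BJ)/def2-SVP in the gas phase, in free energy (harmonic, 1 atm), above the separated molecules. Put as a shift, going from electronic energy to free energy (harmonic, 1 atm) at B3LYP-D3(BJ)/def2-SVP in the gas phase raises the barrier, counted from the separated molecules, by 15.2 kcal/mol. With the low modes treated after Grimme, the calculation arrives at a barrier of 36.5 kcal/mol at ωB97M-V/def2-TZVP//B3LYP-D3(BJ)/def2-SVP in the gas phase, in free energy (low modes after Grimme, 1 atm), above the separated molecules.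

The standard state is the next thing to change. The harmonic figure then comes to a barrier of 34.5 kcal/mol at ωB97M-V/def2-TZVP//B3LYP-D3(BJ)/def2-SVP in the gas phase, in free energy (harmonic, 1 M), above the separated molecules. With the Grimme low modes, the same change leaves a barrier of 34.6 kcal/mol at ωB97M-V/def2-TZVP//B3LYP-D3(BJ)/def2-SVP in the gas phase, in free energy (low modes after Grimme, 1 M), above the separated molecules.

All of these start from the separated molecules. The two partners can also be counted from the complex they form. From that complex the electronic figure is a barrier of 26.9 kcal/mol at ωB97M-V/def2-TZVP//B3LYP-D3(BJ)/def2-SVP in the gas phase, in electronic energy, above the complex of the two partners. In free energy the same zero gives a barrier of 30.6 kcal/mol at ωB97M-V/def2-TZVP//B3LYP-D3(BJ)/def2-SVP in the gas phase, in free energy (harmonic, 1 M), above the complex of the two partners.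

How far apart do the two zeros lie? Counted from the complex of the two partners the barrier in electronic energy at B3LYP-D3(BJ)/def2-SVP in the gas phase is 7.9 kcal/mol higher than counted from the separated molecules. One caution: in a basis of this size each partner borrows the other's basis functions once the two are close, which lowers the complex and the transition state by a few kcal/mol against the separated molecules (basis-set superposition).

What remains is where the step leads. The step has a -97.1 kcal/mol reaction energy at B3LYP-D3(BJ)/def2-SVP in the gas phase, in electronic energy, between the minima at the two ends of the path. The step shows a -99.7 kcal/mol reaction energy at ωB97M-V/def2-TZVP//B3LYP-D3(BJ)/def2-SVP in the gas phase, in electronic energy, between the minima at the two ends of the path.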